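Student: If I quote a barrier for this ring contraction, how much does the number depend on the level at which it was evaluated?

Tutor: Let us start with the structures. The reactant `C[C:4]1=[C:8](N)[C:5](=O)[CH:2]=N1` is a ring of five atoms. C4 carries a methyl group and is bonded to the ring nitrogen; its neighbour C8 carries an amino group; C5 is the carbonyl carbon; C2 bears a hydrogen and is doubly bonded to the same nitrogen. In the product `C[C:4]1([C:8](N)=[C:5]=O)N=[CH:2]1` a ring of three atoms remains, made of C4, the nitrogen and C2, and C4 holds a side chain in which C8 is doubly bonded to C5.

Reading one drawing against the other gives the bond changes. C4-C2 forms. C5-C2 breaks. C5-C8 rises to a double bond, and C8-C4 drops to a single bond. At the saddle point the reacting atoms C4, C8, C5 and C2 form a ring of four atoms.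

The saddle point and the minima on both sides of it were optimised at B3LYP-D3(BJ)/def2-SVP; every other level is a single point on those geometries. Two things are open. How high is the climb at the level of the geometries? And what do the other two levels give for it?

A word on convention comes next: what follows is electronic energy at B3LYP-D3(BJ)/def2-SVP in the gas phase wherever nothing else is named, with each barrier counted from the minimum at the reactant end of the path.

For your question the barriers stand side by side: on the geometries optimised at B3LYP-D3(BJ)/def2-SVP, the saddle point's and those of the minima on both sides, the barrier in electronic energy above the minimum at the reactant end of the path in the gas phase comes to 73.6 kcal/mol at B3LYP-D3(BJ)/def2-SVP, 73.3 kcal/mol at B3LYP/def2-SVP and 73.1 kcal/mol at ωB97M-V/def2-TZVP.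

The reaction energies form a separate matter. The geometry's own level yields a 49.5 kcal/mol reaction energy in electronic energy between the minima at the two ends of the path at B3LYP-D3(BJ)/def2-SVP in the gas phase. Then comes a 49.2 kcal/mol reaction energy in electronic energy between the minima at the two ends of the path at B3LYP/def2-SVP//B3LYP-D3(BJ)/def2-SVP in the gas phase. The third level returns a 45.7 kcal/mol reaction energy in electronic energy between the minima at the two ends of the path at ωB97M-V/def2-TZVP//B3LYP-D3(BJ)/def2-SVP in the gas phase.

Now the shifts in the barrier, in the same order of levels. To begin, going from B3LYP-D3(BJ)/def2-SVP to B3LYP/def2-SVP//B3LYP-D3(BJ)/def2-SVP, in electronic energy in the gas phase, moves the barrier, counted from the minimum at the reactant end of the path, by 0.3 kcal/mol, which counts as about the same. Likewise, going from B3LYP-D3(BJ)/def2-SVP to ωB97M-V/def2-TZVP//B3LYP-D3(BJ)/def2-SVP, in electronic energy in the gas phase, moves the barrier, counted from the minimum at the reactant end of the path, by 0.5 kcal/mol, which counts as about the same.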